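Start where the forecaster started. It could see the structures, the bonds that change, the level and the medium, and it could see no energy, no length and no bond order from the calculation. You are in the same seat, so here is the reaction: `C=[CH:6][N:1](C)O[CH:4]=[CH2:8]>>C=[CH:6][CH2:8][C@H:4]1O[N:1]1C`.

What can you read off the drawing? On the left, N1 carries a methyl group, a vinyl group through C6, and an oxygen. That oxygen leads on to C4, and C4 is double-bonded to C8. On the right, the vinyl group sits on C8, and N1, the oxygen and C4 make a three-membered ring. So C6-C8 forms, N1-C4 forms, N1-C6 breaks, and C4-C8 drops to a single bond. In effect the vinyl group has walked from the nitrogen to the far end of the other double bond.

What should such a step cost? The forecaster reasoned that N1-C6 must break while a small ring closes, and that both should add to the barrier. It expected a vinyl group on C6 to support that carbon as it comes loose and to lower the barrier, but that premise is mistaken: C6 is itself part of the vinyl group, so it is vinylic, not allylic. And where should the transition state lie? The forecaster reasoned that the product gains a three-membered ring and gives up two conjugations, so the step should run uphill and the transition state should be late. It expected N1-C6 to be stretched at that point and C6-C8 to be substantially developed. The forecaster concluded with a figure for the barrier and a length for each of those two bonds.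

Now open the calculation. Barriers are counted from the minimum at the reactant end of the path; unless something else is named they are given in electronic energy, in the gas phase, at ωB97M-V/def2-TZVP//B3LYP-D3(BJ)/def2-SVP. How high is the climb? For this step the calculation gives a barrier of 80.9 kcal/mol in electronic energy above the minimum at the reactant end of the path at ωB97M-V/def2-TZVP//B3LYP-D3(BJ)/def2-SVP in the gas phase. The blind forecast of 42.0 kcal/mol for the barrier in electronic energy above the minimum at the reactant end of the path at ωB97M-V/def2-TZVP//B3LYP-D3(BJ)/def2-SVP in the gas phase lies 38.9 kcal/mol under the calculated value.

How many stages are there? The path has a single stage. At the transition state the reacting atoms form a ring of four atoms.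

Take the carbon-carbon contact. In the calculation the path ends with C6-C8 measuring 1.50 Å at the product end of the path, and it passes through C6-C8 measuring 2.02 Å at the transition state on the way. The forecast of 2.15 Å for C6-C8 is 0.13 Å longer than the calculated value and counts as a hit.

Next, the bond that breaks. The path opens with N1-C6 measuring 1.39 Å at the reactant end of the path and reaches N1-C6 measuring 1.56 Å at the transition state. The forecast of 2.05 Å for N1-C6 is 0.49 Å longer than the calculated value.

That leaves the bond that closes the three-membered ring. The optimised structures have N1-C4 measuring 1.49 Å at the transition state and N1-C4 measuring 1.42 Å at the product end of the path. N1-C6 at the transition state, 1.56 Å, is longer than N1-C4, 1.49 Å.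

Lengths are one measure, so what about electrons? Charges are IAO charges and bond orders are Wiberg bond orders in the IAO basis, at B3LYP-D3(BJ)/def2-SVP. Look at two atoms in turn. Beside -0.35 e on C8 at the reactant end of the path stands -0.47 e on C8 at the transition state. Beside -0.01 e on N1 at the reactant end of the path stands 0.14 e on N1 at the transition state.

And how far has each bond come? The saddle point carries a C6-C8 bond order of 0.52, an N1-C4 bond order of 0.80 and an N1-C6 bond order of 0.80. Put as progress, N1-C4 has made 81% of its change in bond order, while C6-C8 has made 51% of its change in bond order. For the bond that breaks, N1-C6 has made 30% of its change in bond order. The three forming and breaking bonds have made 54% of their change in bond order on average. The blind forecast that the transition state would be late does not hold: the transition state is central.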